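In `O=[C:4]1[CH2:2]/[C:3](=C/c2ccncc2)[O:7]1>>O=[C:4]=[CH2:2].C(c1ccncc1)=[C:3]=[O:7]`, the reactant carries a carbonyl oxygen on C4, two hydrogens on C2, and on C3 an exocyclic double bond to a carbon that bears one hydrogen and a pyridine ring. The step drawn here, read from left to right, is a [2+2] cycloreversion of a 4-alkylidene beta-lactone to two ketenes.

Getting the connectivity straight for later. The lactone ring of `O=[C:4]1[CH2:2]/[C:3](=C/c2ccncc2)[O:7]1` has four atoms: C2 is joined to C3 and to C4, and O7 is joined to C3 and to C4. C2 is the methylene between the two ring carbons. C4 is the carbonyl carbon, with O7 on one side and C2 on the other. C3 is the alkene carbon of the ring, so O7 links the carbonyl carbon to the alkene carbon. The pyridine ring is attached through the carbon opposite its nitrogen and sits on the exocyclic alkene carbon, one bond out from C3. The drawing has no formal charges on either side, and the pyridine ring stays as drawn throughout.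

Two bonds break: C2-C3 and C4-O7. They are opposite edges of the four-membered ring, so the ring comes apart into two fragments, with C2 staying on C4 and O7 staying on C3. C2-C4 rises to a double bond, and O7-C3 rises to a double bond. New on the product side: `[CH2:2]=[C:4]=O` has C4 bearing its carbonyl oxygen and doubly bonded to C2, which keeps its two hydrogens, and `[O:7]=[C:3]=Cc1ccncc1` has C3 doubly bonded to O7 and to the carbon with the pyridine ring.

Electronic energies in the gas phase, barriers from the reactant at its lowest located minimum; both levels on geometries from B3LYP-D3(BJ)/def2-SVP. This step's barrier reads 44.4 kcal/mol at B3LYP/def2-SVP and 43.5 kcal/mol at B3LYP-D3(BJ)/def2-SVP, a move by -0.9 kcal/mol. For that change the class's median is -1.3 kcal/mol over 42 steps computed alike; eight of ten lie between -1.9 kcal/mol and -1.0 kcal/mol; this step lies over the upper end of that span. A next step of this class computed alike: its barrier at B3LYP/def2-SVP plus the class's median, give or take 0.6 kcal/mol, is what to expect at B3LYP-D3(BJ)/def2-SVP: it held in eight of ten or more of these steps. For this step the sum is 43.1 kcal/mol and the barrier at B3LYP-D3(BJ)/def2-SVP 43.5 kcal/mol: 0.4 kcal/mol apart, within the allowance; the allowance is the longer of the span's two sides, so a step beyond the span's nearer end can still lie within the allowance; taken as it is, the barrier at B3LYP/def2-SVP misses that at B3LYP-D3(BJ)/def2-SVP by 0.9 kcal/mol; this step is itself among the 42 steps counted.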